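`CC(C)O/[CH:4]=[CH:3]/[CH2:8][B:9](Cl)Cl`

The bond B9-C4 has to be made and the bond B9-C8 has to be broken in `CC(C)O/[CH:4]=[CH:3]/[CH2:8][B:9](Cl)Cl>>CC(C)O[C@@H:4]([CH:3]=[CH2:8])[B:9](Cl)Cl`.

As drawn, from left to right, this step is a 1,3-borotropic shift of an allylboron compound.

Boron keeps its two chlorines on both sides of the arrow. It starts on the methylene end C8 and ends on C4, the carbon that bears the isopropoxy oxygen, with C3 standing between the two. Along the chain, C3-C4 drops to a single bond and C8-C3 rises to a double bond.

The saddle point and the minima on both sides were optimised at B3LYP-D3(BJ)/def2-SVP in gas phase. Every other level named below is a single point on those structures. What does going from the geometry's own level to each of the others do to the barrier? And how high is the barrier at each of them?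

The shifts come first, and they need a convention. Energies are given in electronic energy at B3LYP-D3(BJ)/def2-SVP in the gas phase, unless something else is named, and a barrier is counted from the reactant at its lowest located minimum.

What does the dispersion term do? At B3LYP-D3(BJ)/def2-SVP, in electronic energy, the D3(BJ) dispersion term lowers the barrier, counted from the reactant at its lowest located minimum, by 2.1 kcal/mol.

What does a change of basis set alone do? In electronic energy in the gas phase, the change from B3LYP-D3(BJ)/def2-SVP to B3LYP-D3(BJ)/6-31G(d)//B3LYP-D3(BJ)/def2-SVP moves the barrier, counted from the reactant at its lowest located minimum, by 0.1 kcal/mol, which counts as about the same.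

Two levels remain, each with another functional and another basis set. In electronic energy in the gas phase, the change from B3LYP-D3(BJ)/def2-SVP to M06-2X/def2-TZVP//B3LYP-D3(BJ)/def2-SVP lowers the barrier, counted from the reactant at its lowest located minimum, by 3.7 kcal/mol.

The remaining level is the last to ask about. In electronic energy in the gas phase, the change from B3LYP-D3(BJ)/def2-SVP to PBE0-D3(BJ)/def2-TZVP//B3LYP-D3(BJ)/def2-SVP lowers the barrier, counted from the reactant at its lowest located minimum, by 3.2 kcal/mol.

With the shifts told, how high are the barriers themselves? Keeping the structures of the saddle point and of the minima on both sides as B3LYP-D3(BJ)/def2-SVP gave them, the barrier in electronic energy above the reactant at its lowest located minimum in the gas phase is 29.4 kcal/mol at B3LYP-D3(BJ)/def2-SVP, 31.5 kcal/mol at B3LYP/def2-SVP, 29.5 kcal/mol at B3LYP-D3(BJ)/6-31G(d), 25.7 kcal/mol at M06-2X/def2-TZVP and 26.2 kcal/mol at PBE0-D3(BJ)/def2-TZVP.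

Now the reaction energies: what separates the boron on C4 from the boron on C8 at each level? The move of boron from C8 to C4 comes with a reaction energy of 10.1 kcal/mol between the reactant and the product, each at its lowest located minimum, in electronic energy at B3LYP-D3(BJ)/def2-SVP in the gas phase. Beside it stands a reaction energy of 10.3 kcal/mol between the reactant and the product, each at its lowest located minimum, in electronic energy at B3LYP/def2-SVP//B3LYP-D3(BJ)/def2-SVP in the gas phase. Next comes a reaction energy of 10.1 kcal/mol between the reactant and the product, each at its lowest located minimum, in electronic energy at B3LYP-D3(BJ)/6-31G(d)//B3LYP-D3(BJ)/def2-SVP in the gas phase. For the two remaining levels, the calculation arrives at a reaction energy of 9.6 kcal/mol between the reactant and the product, each at its lowest located minimum, in electronic energy at M06-2X/def2-TZVP//B3LYP-D3(BJ)/def2-SVP in the gas phase, and at a reaction energy of 10.7 kcal/mol between the reactant and the product, each at its lowest located minimum, in electronic energy at PBE0-D3(BJ)/def2-TZVP//B3LYP-D3(BJ)/def2-SVP in the gas phase.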